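Question: for the step `C[B@H-:7](C1CC1)[N+:2](C)=[CH2:9]>>C[B:7](C1CC1)[N:2](C)[CH3:9]`, how high is the barrier and what is the reaction energy at each of six levels of theory?

The bond H7-C9 has to be made and the bond B7-H7 has to be broken. In the reactant, B7 is bonded to H7, a methyl group, a cyclopropyl group and N2, and it carries the formal negative charge. N2 carries the formal positive charge, a methyl group and a double bond to the methylene carbon C9. B7 and C9 are both bonded to N2, so H7 has to pass between two neighbours of N2. In the product, C9 is a methyl group on N2, C9-N2 drops to a single bond, B7 has three neighbours, and both formal charges are gone. The three-membered ring of the cyclopropyl group is drawn intact on both sides.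

The step drawn here, read from left to right, is a hydride shift from boron to carbon in the Lewis adduct of a borane and an imine. The step starts from the Lewis adduct of the borane and the imine, and the B-N bond stays; the saddle point and the path are computed here for that adduct alone, in the gas phase.

The saddle point and the minima on both sides were optimised at B3LYP-D3(BJ)/def2-SVP, and every other level in this answer is a single point on those structures. Three questions are open. How high is the barrier? What is the reaction energy? How far do these numbers differ from level to level?

Unless something else is named, barriers are counted from the reactant at its lowest located minimum and given in electronic energy, in the gas phase, at B3LYP-D3(BJ)/def2-SVP. The passage of H7 from B7 to C9 costs a 28.5 kcal/mol barrier at B3LYP-D3(BJ)/def2-SVP in the gas phase, in electronic energy, above the reactant at its lowest located minimum. For the whole step, the calculation finds a -34.8 kcal/mol reaction energy at B3LYP-D3(BJ)/def2-SVP in the gas phase, in electronic energy, between the reactant and the product, each at its lowest located minimum. These two values are the reference for each shift that comes next.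

The single points can be taken one functional after another, beginning with PBE0-D3(BJ)/def2-TZVP. Here the passage of H7 costs a 26.4 kcal/mol barrier at PBE0-D3(BJ)/def2-TZVP//B3LYP-D3(BJ)/def2-SVP in the gas phase, in electronic energy, above the reactant at its lowest located minimum. The whole step comes out with a -35.2 kcal/mol reaction energy at PBE0-D3(BJ)/def2-TZVP//B3LYP-D3(BJ)/def2-SVP in the gas phase, in electronic energy, between the reactant and the product, each at its lowest located minimum. From B3LYP-D3(BJ)/def2-SVP to PBE0-D3(BJ)/def2-TZVP//B3LYP-D3(BJ)/def2-SVP the barrier, counted from the reactant at its lowest located minimum, falls by 2.1 kcal/mol; both barriers are in electronic energy in the gas phase.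

What does ωB97M-V/def2-TZVP give for the passage of H7 to C9? The answer is a 27.6 kcal/mol barrier at ωB97M-V/def2-TZVP//B3LYP-D3(BJ)/def2-SVP in the gas phase, in electronic energy, above the reactant at its lowest located minimum. Beside it stands a -34.8 kcal/mol reaction energy at ωB97M-V/def2-TZVP//B3LYP-D3(BJ)/def2-SVP in the gas phase, in electronic energy, between the reactant and the product, each at its lowest located minimum. From B3LYP-D3(BJ)/def2-SVP to ωB97M-V/def2-TZVP//B3LYP-D3(BJ)/def2-SVP the barrier, counted from the reactant at its lowest located minimum, moves by 0.9 kcal/mol: the two values count as about the same; both barriers are in electronic energy in the gas phase.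

Three levels remain, and they share one functional and differ in basis set, which allows one basis set to be taken after another. The smallest name on the list comes next, the one whose basis set is also that of the geometry's own level. The crossing costs a 28.0 kcal/mol barrier at ωB97X-D/def2-SVP//B3LYP-D3(BJ)/def2-SVP in the gas phase, in electronic energy, above the reactant at its lowest located minimum. The whole step has a -36.9 kcal/mol reaction energy at ωB97X-D/def2-SVP//B3LYP-D3(BJ)/def2-SVP in the gas phase, in electronic energy, between the reactant and the product, each at its lowest located minimum. From B3LYP-D3(BJ)/def2-SVP to ωB97X-D/def2-SVP//B3LYP-D3(BJ)/def2-SVP the barrier, counted from the reactant at its lowest located minimum, moves by 0.5 kcal/mol: the two values count as about the same; both barriers are in electronic energy in the gas phase.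

With the Pople-type basis set, the crossing of H7 costs a 28.0 kcal/mol barrier at ωB97X-D/6-311+G(d,p)//B3LYP-D3(BJ)/def2-SVP in the gas phase, in electronic energy, above the reactant at its lowest located minimum. The whole step has a -35.8 kcal/mol reaction energy at ωB97X-D/6-311+G(d,p)//B3LYP-D3(BJ)/def2-SVP in the gas phase, in electronic energy, between the reactant and the product, each at its lowest located minimum. From B3LYP-D3(BJ)/def2-SVP to ωB97X-D/6-311+G(d,p)//B3LYP-D3(BJ)/def2-SVP the barrier, counted from the reactant at its lowest located minimum, moves by 0.5 kcal/mol: the two values count as about the same; both barriers are in electronic energy in the gas phase.

The remaining basis set is the one already met in the two single points at the start of this series. For the crossing of H7, the calculation arrives at a 28.1 kcal/mol barrier at ωB97X-D/def2-TZVP//B3LYP-D3(BJ)/def2-SVP in the gas phase, in electronic energy, above the reactant at its lowest located minimum. The whole step has a -35.6 kcal/mol reaction energy at ωB97X-D/def2-TZVP//B3LYP-D3(BJ)/def2-SVP in the gas phase, in electronic energy, between the reactant and the product, each at its lowest located minimum. From B3LYP-D3(BJ)/def2-SVP to ωB97X-D/def2-TZVP//B3LYP-D3(BJ)/def2-SVP the barrier, counted from the reactant at its lowest located minimum, moves by 0.4 kcal/mol: the two values count as about the same; both barriers are in electronic energy in the gas phase.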